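The difluoromethyl member: `COc1ccc([CH:7]=[N+:5]=[N-:4])cc1.FC(F)C[C:8]#[CH:3]>>COc1ccc([C@H:7]2[N:5]=[N:4][CH:3]=[C:8]2CC(F)F)cc1`. The trifluoromethoxy member: `COc1ccc([CH:7]=[N+:5]=[N-:4])cc1.FC(F)(F)OC[C:8]#[CH:3]>>COc1ccc([C@@H:7]2[N:5]=[N:4][CH:3]=[C:8]2COC(F)(F)F)cc1`.

The two reactions shown share their class: either one, taken from left to right as drawn, is a 1,3-dipolar cycloaddition of a diazo compound to an alkyne.

Same in both members: the left-hand side holds one diazo compound, with C7 bearing a hydrogen and a para-methoxyphenyl ring, N5 in the middle of the chain with the formal plus charge, and N4 at its end with the formal minus charge. Its partner in each member is a terminal alkyne, with C3 as the end carbon and C8 as the inner one. The right-hand side of each member is a single molecule built on a five-membered ring of C7, N5, N4, C3 and C8.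

Two bonds form: C7-C8 and N4-C3. C7-N5 drops to a single bond, and C8-C3 goes from triple to double. The formal charges on N5 and N4 are gone. C7 ends up with four different partners: hydrogen, the aryl ring, N5 and C8.

Now the one change. The difluoromethyl member carries a difluoromethyl group where the trifluoromethoxy member carries a trifluoromethoxy group, the latter attached through its oxygen. In each member the group is bonded to a methylene carbon, and that methylene is bonded to C8, an alkyne carbon on the left-hand side and a ring carbon on the right-hand side. On both sides the methylene stands between the group and C8, so the group is one atom further off than a neighbour of an atom whose bonds change.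

What is compared throughout is the electronic reaction energy in the gas phase; right-hand side less left-hand side, taken between the separate, relaxed molecules of the two sides: that is either member's reaction energy; a difference of 1.0 kcal/mol or less is too close to call; above that, the lower reaction energy is the more negative or less positive one; structures are not part of the comparison: reactants and products are those optimised at B3LYP-D3(BJ)/def2-SVP for both levels.

At B3LYP-D3(BJ)/def2-SVP the difluoromethyl member shows a reaction energy of -52.6 kcal/mol, the trifluoromethoxy member one of -53.1 kcal/mol: too close to call, the difference being 0.5 kcal/mol.

Taken at ωB97M-V/def2-TZVP, the reaction energy is -55.1 kcal/mol in the difluoromethyl member's case and -56.4 kcal/mol in the trifluoromethoxy member's; the two differ by 1.3 kcal/mol, with the trifluoromethoxy member the lower.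

The difference, the trifluoromethoxy member's reaction energy less the difluoromethyl member's, is what a formal exchange would cost or give: the trifluoromethoxy member's reaction forwards together with the difluoromethyl member's backwards.

Putting ωB97M-V/def2-TZVP in place of B3LYP-D3(BJ)/def2-SVP shifts the difluoromethyl member's reaction energy by -2.5 kcal/mol and the trifluoromethoxy member's by -3.3 kcal/mol; with its sign, the difference is -0.5 kcal/mol before and -1.3 kcal/mol after the change, 0.8 kcal/mol apart.

In this class, where 566 pairs of 491 reactions are counted, the median shift of a reaction energy is 2.5 kcal/mol in size, the median change of a difference 0.5 kcal/mol; eight in ten differences change by 1.4 kcal/mol or less; ranking is possible at B3LYP-D3(BJ)/def2-SVP for 448 pairs: at ωB97M-V/def2-TZVP the ranking comes out the same in 405, opposite in 11, too close to call in 32; this pair is one of the pairs counted for the class.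

For one more pair from the class, take the difference as it stands at B3LYP-D3(BJ)/def2-SVP and use that value at ωB97M-V/def2-TZVP: eight pairs out of ten stay within 1.4 kcal/mol; of the 448 ranked pairs the ranking survives in 405; one reaction energy alone shifts by 2.5 kcal/mol in the median, at least double the 0.5 kcal/mol of a difference; the counts compare one setting with the other and give no verdict on either level.

The rule, applied to this pair, misses by 0.8 kcal/mol, within the 1.4 kcal/mol allowed; the call is too close at B3LYP-D3(BJ)/def2-SVP; at ωB97M-V/def2-TZVP the lower reaction energy belongs to the trifluoromethoxy member.

How often such an estimate holds was counted on some computed cases of the class; for further cases it may hold less often.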